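How high is the barrier of this step, and how does that height depend on where it is counted from, on the level of theory and on the medium?

In `Fc1ccc([N:6]=[N+:2]=[N-:9])cc1.O=C[CH:8]=[CH2:3]>>O=C[C@H:8]1[N:9]=[N:2][N:6](c2ccc(F)cc2)[CH2:3]1`, N6 of the azide bears the fluorophenyl ring, N9 stands at the free end of the azide and C8 bears the aldehyde group, while C3 is the methylene end of the alkene. In the drawn product, N6-C3 and N9-C8 are new bonds that close a five-membered ring. C3-C8 drops to a single bond, and N6-N2 drops to a single bond. The step drawn here, read from left to right, is a 1,3-dipolar cycloaddition of an azide to an alkene.

The forecaster reasoned that the azide must bend and the alkene must give up conjugation with the aldehyde group as the new bonds form. The forecaster expected the electron-poor alkene to narrow the frontier gap only somewhat. It reasoned that the aryl group would give a better polarity match. For the reaction energy, the forecaster reasoned that two pi bonds are traded for two sigma bonds. It expected a clearly downhill reaction. It judged that the azide's lost stabilisation would keep that release of energy limited.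

Now for the height itself. The level is ωB97M-V/def2-TZVP//B3LYP-D3(BJ)/def2-SVP in the gas phase, the energies are given in electronic energy and a barrier is counted from the separated molecules, unless something else is named. The calculation arrives at a barrier that comes to 16.6 kcal/mol above the separated molecules, in electronic energy at ωB97M-V/def2-TZVP//B3LYP-D3(BJ)/def2-SVP in the gas phase. The blind forecast of 22.0 kcal/mol for the barrier in electronic energy above the separated molecules at ωB97M-V/def2-TZVP//B3LYP-D3(BJ)/def2-SVP in the gas phase turned out 5.4 kcal/mol too high.

A second starting point is the minimum at the reactant end of the path, where the partners sit as a complex. From there the calculation shows a barrier that comes to 19.9 kcal/mol above the complex of the two partners, in electronic energy at ωB97M-V/def2-TZVP//B3LYP-D3(BJ)/def2-SVP in the gas phase. How far apart do the two zeros lie? Counted from the complex of the two partners the barrier in electronic energy at B3LYP-D3(BJ)/def2-SVP in the gas phase is 5.8 kcal/mol higher than counted from the separated molecules. One caution: in a basis of this size each partner borrows the other's basis functions once the two are close, which lowers the complex and the transition state by a few kcal/mol against the separated molecules (basis-set superposition).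

Next comes the level of theory, with the structures left as they are. Level after level on the same structures (the saddle point and the minima on both sides, from B3LYP-D3(BJ)/def2-SVP), the barrier in electronic energy above the separated molecules in the gas phase reads 10.7 kcal/mol at B3LYP-D3(BJ)/def2-SVP, 16.1 kcal/mol at B3LYP/6-31G(d), 15.9 kcal/mol at M06-2X/6-311+G(d,p), 13.9 kcal/mol at M06-2X/6-31G(d) and 16.6 kcal/mol at ωB97M-V/def2-TZVP. Going from B3LYP-D3(BJ)/def2-SVP to B3LYP/6-31G(d)//B3LYP-D3(BJ)/def2-SVP, in electronic energy in the gas phase, raises the barrier, counted from the separated molecules, by 5.4 kcal/mol. In the same way, going from B3LYP-D3(BJ)/def2-SVP to M06-2X/6-311+G(d,p)//B3LYP-D3(BJ)/def2-SVP, in electronic energy in the gas phase, raises the barrier, counted from the separated molecules, by 5.2 kcal/mol. Likewise, going from B3LYP-D3(BJ)/def2-SVP to M06-2X/6-31G(d)//B3LYP-D3(BJ)/def2-SVP, in electronic energy in the gas phase, raises the barrier, counted from the separated molecules, by 3.2 kcal/mol.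

Solvent enters last, through three continuum models. In the first, going from the gas phase to the SMD (solvation model based on density) continuum model of acetonitrile at B3LYP-D3(BJ)/def2-SVP, in electronic energy, moves the barrier, counted from the separated molecules, by 0.4 kcal/mol: the two values count as about the same. In the second, going from the gas phase to a conductor-like polarizable continuum model of toluene at B3LYP-D3(BJ)/def2-SVP, in electronic energy, moves the barrier, counted from the separated molecules, by 0.6 kcal/mol: the two values count as about the same. In the third, going from the gas phase to the SMD (solvation model based on density) continuum model of toluene at B3LYP-D3(BJ)/def2-SVP, in electronic energy, moves the barrier, counted from the separated molecules, by 0.7 kcal/mol: the two values count as about the same.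

Where does the step lead? The path ends with a -24.4 kcal/mol reaction energy between the minima at the two ends of the path, in electronic energy at ωB97M-V/def2-TZVP//B3LYP-D3(BJ)/def2-SVP in the gas phase. The geometry's own level has a -19.5 kcal/mol reaction energy between the minima at the two ends of the path, in electronic energy at B3LYP-D3(BJ)/def2-SVP in the gas phase. The step delivers a -27.7 kcal/mol reaction energy between the separate, relaxed molecules of the two sides, in electronic energy at ωB97M-V/def2-TZVP//B3LYP-D3(BJ)/def2-SVP in the gas phase. The blind forecast of -24.0 kcal/mol for the reaction energy in electronic energy between the separate, relaxed molecules of the two sides at ωB97M-V/def2-TZVP//B3LYP-D3(BJ)/def2-SVP in the gas phase turned out 3.7 kcal/mol too high.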